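Which bonds have to be made and broken, and between which labelled atoms, when you look at `COC(=O)[C:4](/[CH:3]=[N:7]/C1CC1)=[N+:6]=[N-:2]>>COC(=O)[c:4]1[cH:3][n:7](C2CC2)[n:2][n:6]1`? As drawn, from left to right, this step is a ring closure of an alpha-diazoimine to a 1,2,3-triazole.

Take the reactant on the left. What sits on C4? You find three partners there: the carbonyl carbon of a methyl ester, the imine carbon C3 and the diazo nitrogen N6. N6 carries the formal plus charge. N2, the end of the diazo unit, carries the formal minus charge and has N6 as its one partner. C3 holds one hydrogen and a double bond to N7, and N7 bears a cyclopropyl group.

Now the right side. You are looking at a neutral five-membered ring. Which atoms make it up? Walk round from C4 and you meet C3, N7, N2 and N6, and N6 closes back onto C4. Which bond is new? N7-N2 forms, joining the imine nitrogen to the diazo end, and N7 then has three neighbours: C3, N2 and the cyclopropyl carbon. And what is gone? No bond is lost outright. Draw the ring with alternating single and double bonds, and N7-C3 and C4-N6 each drop to a single bond while C3-C4 rises to a double bond.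

The energies are electronic, in the gas phase; one set of geometries, optimised at B3LYP-D3(BJ)/def2-SVP, serves both levels; reaction energies are differences between the reactant and the product, each at its lowest located minimum. This step's reaction energy is -14.5 kcal/mol at B3LYP-D3(BJ)/def2-SVP and -12.3 kcal/mol at B3LYP-D3(BJ)/def2-TZVP; that is a shift of +2.2 kcal/mol. In this class, with 92 steps counted, the median shift is +2.3 kcal/mol and eight of ten fall between +1.9 kcal/mol and +2.8 kcal/mol; this step is among those counted and lies inside that span. For a further step in this class, the class's rule gives that step's reaction energy at B3LYP-D3(BJ)/def2-TZVP as the one at B3LYP-D3(BJ)/def2-SVP plus 2.3 kcal/mol, give or take 0.5 kcal/mol (how far that span reaches from its median); such a margin covers the move from one level to the other and says nothing of the error left at the second. For this step the rule yields -14.5 kcal/mol plus 2.3 kcal/mol, that is -12.2 kcal/mol; the value computed at B3LYP-D3(BJ)/def2-TZVP is -12.3 kcal/mol; the difference, 0.1 kcal/mol, is inside the margin.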